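What barrier does this step have in two kinds of calculation on one set of geometries, and what do I allow for on a next step of its kind: `N#[C:1][CH2:4][C@H:3](N)[OH:8]>>N[CH:3]=[CH2:4].N#[C:1][OH:8]`?

The bond to make is O8-C1, the bonds to break are C4-C1 and C3-O8, and C3-C4 rises to a double bond. A class here gathers steps in which the same bonds change; in this step a carbon-oxygen bond forms, a carbon-carbon bond breaks, a carbon-oxygen bond breaks and a carbon-carbon single bond becomes a double bond; its fellow members are steps that start from one molecule, from two public data sets, recomputed here. In the steps of one class the same bonds change and the same ones share an atom; the members have at most 10 non-hydrogen atoms.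

The reactant, `N#[C:1][CH2:4][C@H:3](N)[OH:8]`, is an open chain of three carbons. C1 is the cyano carbon, triple-bonded to its nitrogen and joined to the methylene carbon C4, which bears two hydrogens and links C1 to C3. C3 is a stereocentre with one hydrogen, an amino group and the hydroxyl oxygen O8. One molecule goes in and two come out. At the saddle point C1, C4, C3 and O8 stand in a ring of four atoms. One product is aminoethene, `[CH2:4]=[CH:3]N`, whose new double bond joins C4, now bearing two hydrogens as a methylene end, to C3, now bearing one hydrogen and the amino group and no longer a stereocentre. The other is cyanic acid, `N#[C:1][OH:8]`, in which C1 now bears the hydroxyl oxygen O8 beside its nitrogen.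

The geometries come from B3LYP-D3(BJ)/def2-SVP; the barriers, electronic energies in the gas phase, count from the minimum at the reactant end of the path. This step's barrier is 72.4 kcal/mol at M06-2X/def2-TZVP and 69.4 kcal/mol at ωB97M-V/def2-TZVP: it moves by -3.0 kcal/mol. Over 343 steps of the class, computed alike, that change has a median of -2.2 kcal/mol; its middle eight tenths run from -3.1 kcal/mol to -0.5 kcal/mol: this step lies inside that span. What to allow for on a next step of this class computed alike: 1.7 kcal/mol around the barrier at M06-2X/def2-TZVP with the class's median added, as in eight of ten or more of these steps. Taken as it is, this step's barrier at M06-2X/def2-TZVP misses the one at ωB97M-V/def2-TZVP by 3.0 kcal/mol; the sum with the median, 70.2 kcal/mol, is 0.8 kcal/mol off, within the allowance. The 343 steps counted include this step.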